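The forecaster could see the two structures, the product and the bonds that change; it could see no number of the calculation. The reaction as drawn is `Cl[C:4]1=[CH:6][CH:3]=[CH:9]CC1.O=C[C:8]#[C:7]c1ccccc1>>O=C[C:8]1=[C:7](c2ccccc2)[C@:4]2(Cl)CC[C@H:9]1[CH:3]=[CH:6]2`. The step drawn here, read from left to right, is a Diels-Alder reaction with an alkyne as the dienophile. Turning an acyl group about its bond to the alkyne carbon can give more than one saddle point, and only one of them is given here, so its barrier is not shown to be the lowest; a check of eight reactions of amide, aldehyde, trifluoromethyl ketone and diester alkynes (b3lyp-d3bj with def2-svp, up to five starts each) found two to four, the two lowest about the same in height on six, close on two. Partner A is `Cl[C:4]1=[CH:6][CH:3]=[CH:9]CC1`, which bears C3, C4, C6 and C9, and partner B is `O=C[C:8]#[C:7]c1ccccc1`, which bears C7 and C8.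

Partner A is a six-membered ring in which C4, C6, C3 and C9 make up the diene, with chlorine on C4. Partner B carries a phenyl ring on C7 and an aldehyde group on C8, and C7-C8 is its triple bond. The new bonds are C4-C7 and C9-C8. In the drawn product C6-C3 rises to a double bond, while C4-C6 and C3-C9 drop to single bonds and C7-C8 drops to a double bond.

The forecaster reasoned that the ring held the diene ready for reaction, so that no conformational price would be paid. It expected the carbonyl group on C8 to lower the alkyne's empty orbital. The forecaster thought that an alkyne would be a weaker partner than an alkene. The forecaster judged the pairing of C7 with the chlorinated C4 to be electronically the less natural one, since the aldehyde should make C7 the more electrophilic carbon. Loss of translational and rotational freedom should push the free-energy barrier up, and that mismatch should do the same, while the constrained diene and the carbonyl group should pull it down. The forecaster inferred a figure for the barrier from this balance. The two forming bonds should differ noticeably in length. The forecaster reasoned that C4-C7 would lag, with chlorine and the phenyl ring beside it and with the less nucleophilic diene end meeting the more electrophilic alkyne carbon. C9-C8 should be well advanced, since it would join the open diene end to the carbon bearing the aldehyde. The forecaster concluded from the average of the two that the transition state would be central, with the diene partly flattened.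

How high is the climb in the calculation? The setting, unless another is named: free energy (harmonic, 1 atm), ωB97M-V/def2-TZVP//B3LYP-D3(BJ)/def2-SVP, the gas phase, with a barrier measured from the separated molecules. The optimised saddle point corresponds to a barrier of 9.7 kcal/mol above the separated molecules, in electronic energy at B3LYP-D3(BJ)/def2-SVP in the gas phase. The main figure of the step is a barrier of 33.7 kcal/mol above the separated molecules, in free energy (harmonic, 1 atm) at ωB97M-V/def2-TZVP//B3LYP-D3(BJ)/def2-SVP in the gas phase. The blind forecast of 29.0 kcal/mol for the barrier in free energy (harmonic, 1 atm) above the separated molecules at ωB97M-V/def2-TZVP//B3LYP-D3(BJ)/def2-SVP in the gas phase came out 4.7 kcal/mol too low. Past the saddle point comes a reaction energy of -33.7 kcal/mol between the separate, relaxed molecules of the two sides, in free energy (harmonic, 1 atm) at ωB97M-V/def2-TZVP//B3LYP-D3(BJ)/def2-SVP in the gas phase.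

What does the climb cost each partner? The saddle point demands 14.5 kcal/mol of electronic energy to distort partner A into its transition-state shape at B3LYP-D3(BJ)/def2-SVP in the gas phase. It also demands 13.0 kcal/mol of electronic energy to distort partner B into its transition-state shape at B3LYP-D3(BJ)/def2-SVP in the gas phase. Against these costs stands an electronic interaction energy of -17.9 kcal/mol between the two distorted partners at the transition state at B3LYP-D3(BJ)/def2-SVP in the gas phase. Among the frontier orbitals, the gap from the HOMO of partner A to the LUMO of partner B at B3LYP-D3(BJ)/def2-SVP, 3.5 eV, is smaller than the gap from the HOMO of partner B to the LUMO of partner A at B3LYP-D3(BJ)/def2-SVP, 6.0 eV.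

The geometry comes into view with a single imaginary frequency of 430i cm-1. At the saddle point the structure has C4-C7 measuring 2.77 Å at the transition state. The forecast of 2.40 Å for C4-C7 came out 0.37 Å too short. On the other side of the ring the structure has C9-C8 measuring 2.01 Å. The forecast of 2.15 Å for C9-C8 came out 0.14 Å too long, which counts as a hit. The closed skeleton has C4-C7 measuring 1.54 Å at the product end of the path and C9-C8 measuring 1.52 Å.

By bond order is meant the Wiberg bond order in the IAO basis, by charge the IAO charge, at B3LYP-D3(BJ)/def2-SVP. How far have the bonds come at the saddle point? The forming pair shows C4-C7 with a bond order of 0.14 at the transition state and C9-C8 with a bond order of 0.42. Within the diene the same structure has C6-C3 with a bond order of 1.30, C4-C6 with a bond order of 1.57 and C3-C9 with a bond order of 1.42. The alkyne unit has C7-C8 with a bond order of 2.24. At the transition state, C4-C7 is less advanced than C9-C8. Of the stretching of the two forming bonds in the imaginary mode, C9-C8 makes up 92%. Along the path the bonds change in one stage. Set against the closed skeleton, C4-C7 has made 14% of its change in bond order at the transition state, and C9-C8 has made 43% of its change in bond order. The two forming bonds have made 28% of their change in bond order on average. The blind forecast that the transition state would be central does not hold: this is an early transition state.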